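Before any energy, what do the structures themselves say? In `C/[CH:6]=[N+:3](/C)[O-:7]`, C6 carries a methyl group and one hydrogen, N3 carries the formal positive charge and a second methyl group, and O7 carries the formal negative charge. In `CCC[C:9](C)=[CH2:2]`, C2 is a bare methylene end, while C9 bears a methyl group and a propyl group. Each molecule offers two reacting ends, and these can pair in two ways.

One way joins C6 to C9 and O7 to C2: `C/[CH:6]=[N+:3](/C)[O-:7].CCC[C:9](C)=[CH2:2]>>CCC[C@@:9]1(C)[C@H:6](C)[N:3](C)[O:7][CH2:2]1`. The other joins C6 to C2 and O7 to C9: `C/[CH:6]=[N+:3](/C)[O-:7].CCC[C:9](C)=[CH2:2]>>CCC[C@@:9]1(C)[O:7][N:3](C)[C@H:6](C)[CH2:2]1`. Either way two bonds form and a ring of five atoms closes, with N3 in it. Each pairing comes in an exo and an endo form, named by the methyl group on the alkene. That makes four paths: exo and endo substituted carbon at carbon, exo and endo substituted carbon at oxygen.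

Several things have to be known. How far have the new bonds come at each transition state? How high is each barrier? Does the pairing matter, does the exo or endo name matter, or both? And what, if anything, goes with the barrier?

Any claim on progress needs its terms stated: bond orders are Wiberg bond orders in the IAO basis and charges are IAO charges, at B3LYP-D3(BJ)/def2-SVP. Take the exo path at carbon. C6-C9 stands at 41% of its change in bond order at the transition state of the exo substituted carbon at carbon path, and O7-C2 stands at 40% of its change in bond order. Are those two equal, or does one run ahead? At the transition state of the exo substituted carbon at carbon path, C6-C9 and O7-C2 are about equally far along. The transition state of the exo substituted carbon at carbon path is central.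

Does the endo name alter this? C6-C9 stands at 42% of its change in bond order at the transition state of the endo substituted carbon at carbon path, and O7-C2 stands at 41% of its change in bond order. The transition state of the endo substituted carbon at carbon path is central.

At oxygen the new bonds are C6-C2 and O7-C9. C6-C2 stands at 41% of its change in bond order at the transition state of the exo substituted carbon at oxygen path, and O7-C9 stands at 33% of its change in bond order. The transition state of the exo substituted carbon at oxygen path is early. The endo partner needs its own check. C6-C2 stands at 41% of its change in bond order at the transition state of the endo substituted carbon at oxygen path, and O7-C9 stands at 34% of its change in bond order. The transition state of the endo substituted carbon at oxygen path is early.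

Energies enter here, and each needs its zero and its level named: unless something else is named, barriers are counted from the separated molecules and given in electronic energy, in the gas phase, at ωB97M-V/def2-TZVP//B3LYP-D3(BJ)/def2-SVP. How high, then, is each path? In rising order of the barrier in electronic energy above the separated molecules at ωB97M-V/def2-TZVP//B3LYP-D3(BJ)/def2-SVP in the gas phase: the exo substituted carbon at oxygen path, 15.9 kcal/mol, and the endo substituted carbon at oxygen path, 16.0 kcal/mol, about the same; the exo substituted carbon at carbon path, 22.1 kcal/mol, and the endo substituted carbon at carbon path, 22.2 kcal/mol, about the same. How wide is the spread? The series spans a range of 6.3 kcal/mol between the lowest and the highest value of the barrier in electronic energy above the separated molecules at ωB97M-V/def2-TZVP//B3LYP-D3(BJ)/def2-SVP in the gas phase in the series.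

What does the pairing do to the exo paths? The barrier in electronic energy above the separated molecules at ωB97M-V/def2-TZVP//B3LYP-D3(BJ)/def2-SVP in the gas phase of the exo substituted carbon at carbon path lies 6.2 kcal/mol above that of the exo substituted carbon at oxygen path. And across the pairing, with the endo path at carbon? The barrier in electronic energy above the separated molecules at ωB97M-V/def2-TZVP//B3LYP-D3(BJ)/def2-SVP in the gas phase of the endo substituted carbon at carbon path lies 6.3 kcal/mol above that of the exo substituted carbon at oxygen path.

Can the two oxygen paths be told apart? The barrier in electronic energy above the separated molecules at ωB97M-V/def2-TZVP//B3LYP-D3(BJ)/def2-SVP in the gas phase of the endo substituted carbon at oxygen path and that of the exo substituted carbon at oxygen path lie 0.1 kcal/mol apart, which counts as about the same. The exo substituted carbon at oxygen path and the endo substituted carbon at oxygen path lie too close to name a winner.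

What differs at the transition states themselves? Look at the two alkene carbons. The optimised structures show a charge of -0.34 e on C2 at the transition state of the exo substituted carbon at oxygen path beside a charge of 0.09 e on C9. The endo partner shows a charge of -0.34 e on C2 at the transition state of the endo substituted carbon at oxygen path beside a charge of 0.09 e on C9. At carbon, the exo structure has a charge of -0.22 e on C2 at the transition state of the exo substituted carbon at carbon path beside a charge of -0.03 e on C9. Its endo partner has a charge of -0.22 e on C2 at the transition state of the endo substituted carbon at carbon path beside a charge of -0.03 e on C9.

What does the oxygen carry? In rising order of the charge on O7 at the transition state: the endo substituted carbon at oxygen path, -0.47 e, and the exo substituted carbon at oxygen path, -0.47 e, about the same; the endo substituted carbon at carbon path, -0.43 e, and the exo substituted carbon at carbon path, -0.43 e, about the same. Does the charge on O7 at the transition state go along with the barrier here?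

Among the four paths, in every pair that differs in both, the lower barrier in electronic energy above the separated molecules at ωB97M-V/def2-TZVP//B3LYP-D3(BJ)/def2-SVP in the gas phase goes with the more negative charge on O7 at the transition state.

Now the reaction energies. In rising order of the reaction energy in electronic energy between the separate, relaxed molecules of the two sides at ωB97M-V/def2-TZVP//B3LYP-D3(BJ)/def2-SVP in the gas phase: the endo substituted carbon at oxygen path, -35.2 kcal/mol; the exo substituted carbon at oxygen path, -32.1 kcal/mol; the exo substituted carbon at carbon path, -28.3 kcal/mol, and the endo substituted carbon at carbon path, -27.7 kcal/mol, about the same. Does the reaction energy go along with the barrier here?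

Among the four paths, in every pair that differs in both, the lower barrier in electronic energy above the separated molecules at ωB97M-V/def2-TZVP//B3LYP-D3(BJ)/def2-SVP in the gas phase goes with the lower reaction energy between the separate, relaxed molecules of the two sides.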